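`FC(F)(F)[C:4]1=[CH:7]CCC1.C[C:6](=[O:2])[O:5][OH:3]>>FC(F)(F)[C@:4]12CCC[C@H:7]1[O:3]2.C[C:6]([OH:2])=[O:5]`

`O=[N+]([O-])[C:4]1=[CH:7]CCC1.C[C:6](=[O:2])[O:5][OH:3]>>O=[N+]([O-])[C@:4]12CCC[C@H:7]1[O:3]2.C[C:6]([OH:2])=[O:5]`

Taken from left to right as drawn, the one reaction is an epoxidation of an alkene by a peracid (the Prilezhaev reaction) and so is the other.

The trifluoromethyl member and the nitro member share one left-hand partner, the peracid `C[C:6](=[O:2])[O:5][OH:3]`, and one right-hand partner, the carboxylic acid `C[C:6](=[O:5])[OH:2]`. In both members, the other left-hand molecule is a five-membered carbon ring with one carbon-carbon double bond, and the other right-hand molecule is that five-membered ring fused to a three-membered epoxide ring. In the peracid, C6 bears a methyl group, a double bond to O2 and a single bond to O5; O5 is bonded to O3, and O3 to H3. The right-hand side has three bonds that the left-hand side lacks: C4-O3 and C7-O3, which close the epoxide at O3, and H3-O2 in the acid. O3-O5 and O3-H3 are gone. C4-C7 drops to a single bond. In the acid, C6-O2 drops to a single bond and O5-C6 rises to a double bond. One group separates the members. The trifluoromethyl member has a trifluoromethyl group in `FC(F)(F)[C:4]1=[CH:7]CCC1` and in `FC(F)(F)[C@:4]12CCC[C@H:7]1[O:3]2`; the nitro member has a nitro group in `O=[N+]([O-])[C:4]1=[CH:7]CCC1` and in `O=[N+]([O-])[C@:4]12CCC[C@H:7]1[O:3]2`. On each side this group is bonded directly to C4, an atom whose bonds change, and stands next to C7.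

A reaction energy is, for both members, the difference between the separate, relaxed molecules of the two sides, left-hand side subtracted from right-hand side; the four numbers rest on the structures optimised in the gas phase; lower means more negative or less positive, and a lower member is named only where the two differ by more than 1.0 kcal/mol; the reaction energies compared are electronic ones, from the single level B3LYP-D3(BJ)/def2-SVP.

The reaction energies in the gas phase are -50.6 kcal/mol (the trifluoromethyl member) and -49.3 kcal/mol (the nitro member), so that the trifluoromethyl member lies 1.3 kcal/mol lower.

The trifluoromethyl member has a reaction energy of -51.8 kcal/mol in a conductor-like polarizable continuum model of toluene, the nitro member one of -50.2 kcal/mol; the trifluoromethyl member's reaction energy is the lower of the two, by 1.6 kcal/mol.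

On paper, the nitro member's reaction forwards and the trifluoromethyl member's backwards add up to an exchange, whose energy is the nitro member's reaction energy less the trifluoromethyl member's.

On going from the gas phase to the conductor-like model of toluene the reaction energy of the trifluoromethyl member shifts by -1.2 kcal/mol, the one of the nitro member by -0.9 kcal/mol: the difference goes from +1.3 kcal/mol to +1.6 kcal/mol, a change of 0.3 kcal/mol.

From 412 reactions of this class 570 pairs were formed and counted: one reaction energy shifts by 1.5 kcal/mol and a pair's difference by 0.2 kcal/mol (median sizes); in eight pairs out of ten the difference changes by 0.5 kcal/mol at most; for the 314 pairs that can be ranked in the gas phase, the ranking in the conductor-like model of toluene is the same in 302, reversed in none and too close to call in 12; this pair was itself counted.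

If the pair is a new one of this class, carry the difference in the gas phase over unchanged; eight times out of ten the difference in the conductor-like model of toluene lies within 0.5 kcal/mol of that; in 302 of the 314 ranked pairs the lower member stays the same; for a single reaction energy the median shift is 1.5 kcal/mol, two times the difference's 0.2 kcal/mol or more; the accuracy of the continuum model is not what these counts test.

The rule, applied to this pair, misses by 0.3 kcal/mol, within the 0.5 kcal/mol allowed; the ranking is the same both times: the trifluoromethyl member lies lower in the gas phase and in the conductor-like model of toluene.

How often such an estimate holds was counted on some computed cases of the class; for further cases it may hold less often.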